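A: Begin with what the forecaster could see. It had the open chain `N/[N:3]=[C:1](N)/[C:8](N)=[CH:4]/N`, the ring product `N[N:3]1[C:1](N)=[C:8](N)[CH:4]1N`, the bonds that change, the level and the medium. It had no energy, no length and no bond order from the calculation.

B: And what do the drawings alone say?

A: The chain runs N3, C1, C8, C4. N3 and C4 are its ends, and each end bears an amino group, as do C1 and C8. C4-N3 forms, so a ring of four atoms closes. C1-N3 drops to a single bond, C1-C8 rises to a double bond, and C8-C4 drops to a single bond.

B: How did the forecaster get from there to a barrier?

A: The forecaster reasoned that closing a small ring would cost the chain its delocalisation. It thought that the amino groups on the two ends would put electron density on the very atoms that must bond. The lone pairs there were expected to repel each other. The barrier should therefore be that of a diene closing to a cyclobutene, made worse by the amino groups.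

B: And the position of the saddle point?

A: The forecaster expected the product to lie above the reactant. It inferred that the transition state should then stand on the product side of the path. For the new bond the forecaster expected a distance between that of an open approach and that of the finished single bond.

B: Then to the geometry. How long is the new bond at the saddle point?

A: The calculation gives C4-N3 at 1.98 Å at the transition state, and it ends with C4-N3 at 1.55 Å at the product end of the path.

B: How far has the bonding itself gone?

A: A convention comes in here: by bond order is meant the Wiberg bond order in the IAO basis, by charge the IAO charge, at B3LYP-D3(BJ)/def2-SVP. The calculation finds a bond order of 0.50 for C4-N3 at the transition state, and C4-N3 has made 55% of its change in bond order. Along the rest of the ring it finds a bond order of 1.23 for C1-N3, a bond order of 1.43 for C1-C8 and a bond order of 1.12 for C8-C4.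

B: Does anything interrupt the closure?

A: By the calculation, the path has a single stage.

B: Now the energies. On what footing?

A: On this one: what follows is electronic energy at ωB97M-V/def2-TZVP on geometries from B3LYP-D3(BJ)/def2-SVP in the gas phase wherever nothing else is named, with each barrier counted from the minimum at the reactant end of the path. The calculation gives a barrier of 38.3 kcal/mol in electronic energy above the minimum at the reactant end of the path at ωB97M-V/def2-TZVP//B3LYP-D3(BJ)/def2-SVP in the gas phase.

B: And the ring against the chain?

A: The calculation gives a reaction energy of 24.8 kcal/mol in electronic energy between the minima at the two ends of the path at ωB97M-V/def2-TZVP//B3LYP-D3(BJ)/def2-SVP in the gas phase.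

B: Take the guesses one at a time. The height of the climb?

A: On that, the blind forecast of 38.0 kcal/mol for the barrier in electronic energy above the minimum at the reactant end of the path at ωB97M-V/def2-TZVP//B3LYP-D3(BJ)/def2-SVP in the gas phase came out 0.3 kcal/mol too low, which counts as a hit.

B: The new bond?

A: There, the blind forecast of 2.05 Å for C4-N3 at the transition state came out 0.07 Å too long, which counts as a hit.

B: And where the saddle point stands on the path?

A: On that point, the blind forecast that the transition state would be late does not hold: the saddle point is central.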